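The question is how high the barrier of this step is and what that number depends on. In `COC/[CH:7]=[CH:1]/[CH:2]=[CH:9]/CCC[CH:3]=[CH2:8]>>COC[C@H:7]1[CH2:8][C@H:3]2CCC[C@H:9]2[CH:2]=[CH:1]1`, C7 carries a methoxymethyl group, C9 carries a chain of three methylene groups that ends at C3, and C8 is a methylene end. The bonds C9-C3 and C7-C8 form. C1-C7, C2-C9 and C3-C8 drop to a single bond, and C2-C1 rises to a double bond. The product holds a six-membered ring fused to a five-membered ring. The step drawn here, read from left to right, is an intramolecular Diels-Alder reaction.

From the structures the forecaster reasoned that neither partner carried an activating group. It thought that the methoxymethyl group would be a weak donor at best. It expected a barrier like that of an unactivated pair. The forecaster argued that the tether would act mainly on entropy and leave the electronic barrier unlowered. It reasoned that the tether would add some cost in the bicyclic transition state. It also reasoned that leaving the extended form for the folded one would cost a little. The forecaster assumed that the cis arrangement would add no extra penalty. For the reaction energy, the forecaster reasoned that trading two pi bonds for two sigma bonds would release much energy. It expected the new skeleton and the conformational cost to trim that gain.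

For the numbers, energies are given in electronic energy at ωB97M-V/def2-TZVP//B3LYP-D3(BJ)/def2-SVP in the gas phase and a barrier is counted from the reactant at its lowest located minimum, unless something else is named. The calculation gives a barrier of 28.1 kcal/mol in electronic energy above the reactant at its lowest located minimum at ωB97M-V/def2-TZVP//B3LYP-D3(BJ)/def2-SVP in the gas phase. The blind forecast of 28.0 kcal/mol for the barrier in electronic energy above the reactant at its lowest located minimum at ωB97M-V/def2-TZVP//B3LYP-D3(BJ)/def2-SVP in the gas phase came out 0.1 kcal/mol too low, which counts as a hit.

Zero-point energy comes first, with a barrier of 29.2 kcal/mol in electronic energy with zero-point energy above the reactant at its lowest located minimum at ωB97M-V/def2-TZVP//B3LYP-D3(BJ)/def2-SVP in the gas phase. Enthalpy is next, at a barrier of 27.8 kcal/mol in enthalpy above the reactant at its lowest located minimum at ωB97M-V/def2-TZVP//B3LYP-D3(BJ)/def2-SVP in the gas phase. The step then has a barrier of 32.3 kcal/mol in free energy (harmonic, 1 atm) above the reactant at its lowest located minimum at ωB97M-V/def2-TZVP//B3LYP-D3(BJ)/def2-SVP in the gas phase. The treatment of low modes after Grimme gives each vibration an entropy between that of a harmonic oscillator and that of a free rotor, the closer to the rotor the softer the vibration, and it leaves zero-point energy and enthalpy harmonic. This treatment brings a barrier of 31.3 kcal/mol in free energy (low modes after Grimme, 1 atm) above the reactant at its lowest located minimum at ωB97M-V/def2-TZVP//B3LYP-D3(BJ)/def2-SVP in the gas phase. The other standard state gives a barrier of 32.3 kcal/mol in free energy (harmonic, 1 M) above the reactant at its lowest located minimum at ωB97M-V/def2-TZVP//B3LYP-D3(BJ)/def2-SVP in the gas phase and a barrier of 31.3 kcal/mol in free energy (low modes after Grimme, 1 M) above the reactant at its lowest located minimum at ωB97M-V/def2-TZVP//B3LYP-D3(BJ)/def2-SVP in the gas phase.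

The same geometries can be taken to other levels. Side by side, the barrier in electronic energy above the reactant at its lowest located minimum in the gas phase, always with the saddle point and the minima on both sides as optimised at B3LYP-D3(BJ)/def2-SVP, comes to 23.6 kcal/mol at B3LYP-D3(BJ)/def2-SVP, 27.9 kcal/mol at M06-2X/def2-TZVP, 21.5 kcal/mol at PBE0-D3(BJ)/def2-SVP, 22.8 kcal/mol at PBE0-D3(BJ)/def2-TZVP and 28.1 kcal/mol at ωB97M-V/def2-TZVP. Against the geometry's own level, in electronic energy in the gas phase, the change from B3LYP-D3(BJ)/def2-SVP to M06-2X/def2-TZVP//B3LYP-D3(BJ)/def2-SVP raises the barrier, counted from the reactant at its lowest located minimum, by 4.3 kcal/mol. Next, in electronic energy in the gas phase, the change from B3LYP-D3(BJ)/def2-SVP to PBE0-D3(BJ)/def2-SVP//B3LYP-D3(BJ)/def2-SVP lowers the barrier, counted from the reactant at its lowest located minimum, by 2.1 kcal/mol. Finally, in electronic energy in the gas phase, the change from B3LYP-D3(BJ)/def2-SVP to PBE0-D3(BJ)/def2-TZVP//B3LYP-D3(BJ)/def2-SVP moves the barrier, counted from the reactant at its lowest located minimum, by 0.8 kcal/mol: the two values count as about the same.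

Where does the step lead? The path ends with a -37.8 kcal/mol reaction energy in electronic energy between the minima at the two ends of the path at ωB97M-V/def2-TZVP//B3LYP-D3(BJ)/def2-SVP in the gas phase. It also has a -34.2 kcal/mol reaction energy in electronic energy between the minima at the two ends of the path at B3LYP-D3(BJ)/def2-SVP in the gas phase. The step also shows a -36.8 kcal/mol reaction energy in electronic energy between the reactant and the product, each at its lowest located minimum at ωB97M-V/def2-TZVP//B3LYP-D3(BJ)/def2-SVP in the gas phase. The blind forecast of -35.0 kcal/mol for the reaction energy in electronic energy between the reactant and the product, each at its lowest located minimum at ωB97M-V/def2-TZVP//B3LYP-D3(BJ)/def2-SVP in the gas phase came out 1.8 kcal/mol too high, which counts as a hit.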